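Three bonds have to be made and two have to be broken, and the atom labels of the reaction as drawn name them all: `CS(=O)(=O)[C:1](C)=[CH2:10].FC(F)(F)[C:5](=[O:7])[O:9][OH:6]>>CS(=O)(=O)[C@@:1]1(C)[CH2:10][O:6]1.FC(F)(F)[C:5]([OH:7])=[O:9]`.

As drawn, from left to right, this step is an epoxidation of an alkene by a peracid (the Prilezhaev reaction).

What are the two molecules? The alkene is `[CH2:10]=[C:1](C)S(C)(=O)=O`, and its double bond joins C1 to C10. C10 is a methylene end and carries two hydrogens. C1 carries a methyl group and a methylsulfonyl group, whose sulfur bears two oxo oxygens and a second methyl group. The peracid is `[O:7]=[C:5]([O:9][OH:6])C(F)(F)F`. A trifluoromethyl group stands on its carbonyl carbon C5, which is double-bonded to O7 and single-bonded to O9. The chain runs on from O9 to O6 and ends in H6.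

Where does O6 go? O6-O9 breaks, and C10-O6 and C1-O6 form, so O6 passes from the peracid to the alkene and comes to be bound to both of its carbons.

Where does H6 go? O6-H6 breaks and H6-O7 forms, so this hydrogen stays within the peracid and passes to the carbonyl oxygen O7.

Which bonds change their order and stay in place? C10-C1 drops to a single bond. C5-O7 drops to a single bond. O9-C5 rises to a double bond. Neither the sulfonyl group nor the trifluoromethyl group has a bond that changes.

What is new in the products? The alkene has become the epoxide `C[C@:1]1(S(C)(=O)=O)[CH2:10][O:6]1`, with a three-membered ring of C1, C10 and O6, and C1 is drawn as a stereocentre of one configuration. The peracid has become trifluoroacetic acid, `[O:9]=[C:5]([OH:7])C(F)(F)F`, in which O7 bears the former H6 and O9 is the carbonyl oxygen.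

Both barriers count from the separated molecules, at B3LYP-D3(BJ)/def2-SVP, with geometries and harmonic frequencies of that level, as ideal gases at 298.15 K and 1 atm each; in this class two molecules meet at the saddle point. The Gibbs free energy of activation is the electronic barrier plus the changes in zero-point energy and thermal enthalpy, plus the entropy term, which is minus the temperature times the change in entropy. A correction of +10.7 kcal/mol leads from 8.2 kcal/mol in electronic energy to 18.9 kcal/mol in free energy. The entropy term alone comes to +10.9 kcal/mol: at the saddle point two molecules move as one unit, and free motion has turned into vibration. 177 reactions counted for the class: a median correction of +10.8 kcal/mol, four in five between +10.2 kcal/mol and +11.8 kcal/mol; here it lies inside that range. For a further reaction of the class: its electronic barrier plus 10.8 kcal/mol, margin 1.0 kcal/mol: enough in at least four of five counted reactions. Here: 19.0 kcal/mol by the sum, 18.9 kcal/mol by the calculation: 0.1 kcal/mol apart, inside the margin.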